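Which of all these numbers is the barrier for this step?

Begin with the bonds in the step as drawn, `CO[C:2]1=[CH:1][C@H:5]2[C:10](=O)[O:6][C@@H:8]1[C:7](C)=[C:4]2Br>>CO[c:2]1[cH:1][cH:5][c:4](Br)[c:7](C)[cH:8]1.O=[C:10]=[O:6]`: C5-C10 breaks, C8-O6 breaks, and O6-C10 rises to a double bond. The atoms C10 and O6 leave as `O=C=O`. What stays behind is `COc1ccc(Br)c(C)c1`, a six-membered carbon ring carrying the methoxy group, the bromine and the methyl group.

As drawn, from left to right, this step is a retro-Diels-Alder loss of carbon dioxide from the bicyclic adduct of a 2-pyrone and an alkyne.

Your question now splits into parts. How high does the saddle point stand above the reactant? How far does that height move with the kind of energy, with the level of theory and with the medium?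

A barrier needs a convention before it has a value: unless something else is named, an energy here is an electronic energy at ωB97M-V/def2-TZVP on geometries from B3LYP-D3(BJ)/def2-SVP in the gas phase, and a barrier is counted from the reactant at its lowest located minimum. The calculation gives a barrier of 23.1 kcal/mol in electronic energy above the reactant at its lowest located minimum at ωB97M-V/def2-TZVP//B3LYP-D3(BJ)/def2-SVP in the gas phase. Every value from here on belongs to that same saddle point.

Now walk through the kinds of energy, starting from that bare electronic energy. Zero-point energy is the next kind, and with it the saddle point stands at a barrier of 21.1 kcal/mol in electronic energy with zero-point energy above the reactant at its lowest located minimum at ωB97M-V/def2-TZVP//B3LYP-D3(BJ)/def2-SVP in the gas phase. For the correction taken by itself, going from electronic energy to electronic energy with zero-point energy at B3LYP-D3(BJ)/def2-SVP in the gas phase lowers the barrier, counted from the reactant at its lowest located minimum, by 2.0 kcal/mol.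

The enthalpy of activation is the difference in enthalpy between the saddle point and the reactant. Here the step has a barrier of 21.2 kcal/mol in enthalpy above the reactant at its lowest located minimum at ωB97M-V/def2-TZVP//B3LYP-D3(BJ)/def2-SVP in the gas phase. As a shift, going from electronic energy to enthalpy at B3LYP-D3(BJ)/def2-SVP in the gas phase lowers the barrier, counted from the reactant at its lowest located minimum, by 1.9 kcal/mol.

Then comes free energy, where the step shows a barrier of 20.8 kcal/mol in free energy (harmonic, 1 atm) above the reactant at its lowest located minimum at ωB97M-V/def2-TZVP//B3LYP-D3(BJ)/def2-SVP in the gas phase. For the matching shift, going from electronic energy to free energy (harmonic, 1 atm) at B3LYP-D3(BJ)/def2-SVP in the gas phase lowers the barrier, counted from the reactant at its lowest located minimum, by 2.3 kcal/mol.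

Now switch the treatment of the low modes, and the saddle point stands at a barrier of 20.9 kcal/mol in free energy (low modes after Grimme, 1 atm) above the reactant at its lowest located minimum at ωB97M-V/def2-TZVP//B3LYP-D3(BJ)/def2-SVP in the gas phase. The standard state is the remaining switch. The harmonic treatment then gives a barrier of 20.8 kcal/mol in free energy (harmonic, 1 M) above the reactant at its lowest located minimum at ωB97M-V/def2-TZVP//B3LYP-D3(BJ)/def2-SVP in the gas phase. The other treatment gives a barrier of 20.9 kcal/mol in free energy (low modes after Grimme, 1 M) above the reactant at its lowest located minimum at ωB97M-V/def2-TZVP//B3LYP-D3(BJ)/def2-SVP in the gas phase.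

Next, keep the geometries and switch the method. On the geometries optimised at B3LYP-D3(BJ)/def2-SVP, the saddle point's and those of the minima on both sides, the barrier in electronic energy above the reactant at its lowest located minimum in the gas phase comes to 17.9 kcal/mol at B3LYP-D3(BJ)/def2-SVP, 17.1 kcal/mol at B3LYP-D3(BJ)/6-31G(d), 21.9 kcal/mol at PBE0-D3(BJ)/def2-SVP and 23.1 kcal/mol at ωB97M-V/def2-TZVP. Taken one at a time, in electronic energy in the gas phase, the change from B3LYP-D3(BJ)/def2-SVP to B3LYP-D3(BJ)/6-31G(d)//B3LYP-D3(BJ)/def2-SVP moves the barrier, counted from the reactant at its lowest located minimum, by 0.8 kcal/mol, which counts as about the same. Likewise, in electronic energy in the gas phase, the change from B3LYP-D3(BJ)/def2-SVP to PBE0-D3(BJ)/def2-SVP//B3LYP-D3(BJ)/def2-SVP raises the barrier, counted from the reactant at its lowest located minimum, by 4.0 kcal/mol.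

The medium is the final thing to vary, and acetonitrile is the first solvent on hand. For that solvent, going from the gas phase to a conductor-like polarizable continuum model of acetonitrile at B3LYP-D3(BJ)/def2-SVP, in electronic energy, lowers the barrier, counted from the reactant at its lowest located minimum, by 1.4 kcal/mol, and going from the gas phase to the SMD (solvation model based on density) continuum model of acetonitrile at B3LYP-D3(BJ)/def2-SVP, in electronic energy, lowers the barrier, counted from the reactant at its lowest located minimum, by 1.1 kcal/mol. Toluene gives a second pair: going from the gas phase to a conductor-like polarizable continuum model of toluene at B3LYP-D3(BJ)/def2-SVP, in electronic energy, moves the barrier, counted from the reactant at its lowest located minimum, by 0.7 kcal/mol, which counts as about the same, and going from the gas phase to the SMD (solvation model based on density) continuum model of toluene at B3LYP-D3(BJ)/def2-SVP, in electronic energy, moves the barrier, counted from the reactant at its lowest located minimum, by 0.5 kcal/mol, which counts as about the same.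

And where does the step lead?

The path ends with a reaction energy of -44.7 kcal/mol in electronic energy between the minima at the two ends of the path at ωB97M-V/def2-TZVP//B3LYP-D3(BJ)/def2-SVP in the gas phase.

It also has a reaction energy of -49.5 kcal/mol in electronic energy between the minima at the two ends of the path at B3LYP-D3(BJ)/def2-SVP in the gas phase.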